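`CC[c:5]1o[cH:8][cH:3][cH:1]1.C[N:7]=[O:6]`

The ring of atoms in which the bonds change has six members: C5, C1, C3, C8, N7 and O6, in that order, with O6 closing back onto C5. Four of them are carbons of one molecule; the other two are the nitrogen and the oxygen of the second molecule. The path taken here is the exo one.

The first molecule is a furan with an ethyl group on one ring carbon, `CCc1ccco1`, labelled `CC[c:5]1o[cH:8][cH:3][cH:1]1`. Its five-membered ring holds one oxygen and four carbons. C5 and C8 are the two carbons bonded to that oxygen. C1 and C3 lie between them, with C1 next to C5 and C3 next to C8. The ethyl group is on C5, and each of the other three ring carbons carries a hydrogen.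

The second molecule is nitrosomethane, `CN=O`, labelled `C[N:7]=[O:6]`: a methyl group on N7, and N7 doubly bonded to O6.

Two bonds form. C8-N7 forms, joining the ring carbon that carries a hydrogen to the nitrogen. C5-O6 forms, joining the ring carbon that carries the ethyl group to the oxygen. In the same step, C8-C3 drops to a single bond, C1-C5 drops to a single bond, C3-C1 rises to a double bond, and N7-O6 drops to a single bond.

The product, `CC[C@]12C=C[C@H](O1)N(C)O2`, labelled `CC[C@@:5]12O[C@@H:8]([CH:3]=[CH:1]1)[N:7](C)[O:6]2`, is a bridged bicycle. C5 and C8 are its bridgeheads, and three bridges link them: the old ring oxygen alone, the pair C1 and C3, and the pair N7 and O6. The ethyl group stays on C5, which now also carries the old ring oxygen, O6 and C1. The methyl group stays on N7, which is also bonded to C8 and O6. C8 keeps its hydrogen, and so do C1 and C3.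

54 reactions that we have computed ourselves make up a card of this reaction's class: each, as drawn, a hetero-Diels-Alder reaction of a diene with a heterodienophile, each with a path that joins its two ends; all of them are computed here along the path that takes the exo approach, form pairings other than those of a cyclopentadiene, a furan, butadiene or a 1-substituted open-chain diene with an aliphatic aldehyde, and have 7 to 10 non-hydrogen atoms in all. Energies are electronic energies at ωB97M-V/def2-TZVP//B3LYP-D3(BJ)/def2-SVP in the gas phase; a barrier counts from the separated molecules. The card's barriers have a median of 22.3 kcal/mol; eight of ten lie between 19.9 kcal/mol and 29.4 kcal/mol. With each member left out in turn, the median of the others misses its barrier by 2.8 kcal/mol on the mean and comes within two kcal/mol for 52% of them. Left out in its turn, this reaction is given 22.3 kcal/mol. Calculated, the barrier is 19.8 kcal/mol. This barrier lies at the lower edge of the span in which eight of ten of the card's barriers lie. The estimate came out 2.5 kcal/mol too high, a miss about as large as the card's mean error of 2.8 kcal/mol. At the saddle point, C8-N7: between 1.74 Å and 2.08 Å in eight of ten of the card's reactions, 1.95 Å by the card's estimate, 1.79 Å in the calculation; C5-O6: between 2.00 Å and 2.30 Å in eight of ten of the card's reactions, 2.19 Å by the card's estimate, 2.12 Å in the calculation. By how far its bonds have changed, this is a central transition state.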